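In `CS[C:7]1=[C:2](C)[C@@:1]2(C(F)(F)F)[C:4](=O)[O:3][C@@H:11]1[CH:5]=[CH:8]2>>O=[C:4]=[O:3].CS[c:7]1[cH:11][cH:5][cH:8][c:1](C(F)(F)F)[c:2]1C`, two bonds have to break, C1-C4 and C11-O3, and no bond is made between atoms that stood apart. As drawn, from left to right, this step is a retro-Diels-Alder loss of carbon dioxide from the bicyclic adduct of a 2-pyrone and an alkyne. One molecule goes in and two come out.

The reactant is a bicycle of three six-membered rings. Its two bridgeheads are C1, which carries the trifluoromethyl group, and C11, which carries a hydrogen. Three bridges of two atoms join them: C2 and C7, C5 and C8, C4 and O3. C2 carries a methyl group and C7 a methylthio group. C4 is the carbonyl carbon of the ester group, and O3 is the ester oxygen tied to C11. The bridgeheads C1 and C11 are thus the atoms at which the two breaking bonds end.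

C2-C7 and C8-C5 are drawn double in the reactant; C1-C2, C1-C8, C5-C11 and C11-C7 are drawn single. Take away the bridge of C4 and O3, and the six carbons C1, C2, C7, C11, C5 and C8 are left as the ring of `CS[c:7]1[cH:11][cH:5][cH:8][c:1](C(F)(F)F)[c:2]1C`, in which all of those bonds have become aromatic. The methyl, methylthio and trifluoromethyl groups stay on C2, C7 and C1. C4 and O3 leave as `O=[C:4]=[O:3]`, in which O3-C4 is drawn double.

The path is read here along C1-C4 and C11-O3, with the energy beside the bond lengths. What follows is electronic energy at B3LYP-D3(BJ)/def2-SVP in the gas phase wherever nothing else is named, with each barrier counted from the minimum at the reactant end of the path. By bond order is meant the Wiberg bond order in the IAO basis.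

Start at C4 and O3, the two atoms bound for carbon dioxide. 24% into the stretch of the path in which the bonds change, the electronic energy at B3LYP-D3(BJ)/def2-SVP in the gas phase stands at 13.2 kcal/mol above the minimum at the reactant end of the path; C1-C4 is 1.71 Å long (bond order 0.72), C11-O3 is 1.81 Å long (0.60).

How high is the saddle point between the two ends of the path? The calculation gives a barrier in electronic energy above the minimum at the reactant end of the path at B3LYP-D3(BJ)/def2-SVP in the gas phase that comes to 15.4 kcal/mol. Beside it stands a barrier in electronic energy above the minimum at the reactant end of the path at ωB97M-V/def2-TZVP//B3LYP-D3(BJ)/def2-SVP in the gas phase that comes to 20.2 kcal/mol.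

Where on the path does that saddle point stand? The transition state lies at 36% of the stretch of the path in which the bonds change.

How far have the bond changes come there? Judged by how far the bond changes have come at the transition state, 41% on average (under 40% early, over 60% late), the transition state is central; the per cent of the stretch says where it lies on the way, which is another measure. The path has a single stage.

Look again at C4 and O3, now on the other side of the saddle point. 76% into the stretch of the path in which the bonds change, the electronic energy at B3LYP-D3(BJ)/def2-SVP in the gas phase stands at 5.0 kcal/mol below the minimum at the reactant end of the path; C1-C4 is 2.17 Å long (bond order 0.18), C11-O3 is 2.21 Å long (0.07). The point at 76% of that stretch is not the path's end: its energy stands 47.7 kcal/mol above the minimum at the product end of the path. The step as drawn has a reaction energy in electronic energy between the minima at the two ends of the path at B3LYP-D3(BJ)/def2-SVP in the gas phase that comes to -52.7 kcal/mol.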